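I read the drawing before anything else. `CC(C)(C)[C:7]([CH:2]=[CH2:3])=[CH2:4].FC(F)[CH:9]=[O:1]>>CC(C)(C)[C:7]1=[CH:2][CH2:3][O:1][C@H:9](C(F)F)[CH2:4]1` On the diene, a tert-butyl group sits on C7, and C7 is bonded to both C2 and C4. C4 is one methylene end. C3 is the other, bonded to C2. So the tert-butyl group stands one atom away from the reacting C4. On the aldehyde, a difluoromethyl group sits directly on the reacting C9, and O1 is doubly bonded to C9.

As drawn, from left to right, this step is a hetero-Diels-Alder reaction of a diene with a heterodienophile.

Now the bonds. C4-C9 forms. C3-O1 forms. So two bonds form, and a six-membered ring closes with O1 in it. C7-C2 rises to a double bond. C4-C7, C2-C3 and C9-O1 each drop to a single bond.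

I take the saddle point and the minima on both sides as optimised at B3LYP-D3(BJ)/def2-SVP. At the saddle point the reacting atoms form a ring of six atoms, and the shape is exo. Every other level here is a single point on these structures.

Two things are open. What does each other level do to the barrier? How high is the barrier at each level? I fix the convention now. The level is B3LYP-D3(BJ)/def2-SVP in the gas phase, the energies are given in electronic energy and a barrier is counted from the separated molecules, unless something else is named.

I take the shifts one at a time, and I begin with the level closest in name. In electronic energy in the gas phase, the change from B3LYP-D3(BJ)/def2-SVP to B3LYP/6-31G(d)//B3LYP-D3(BJ)/def2-SVP raises the barrier, counted from the separated molecules, by 6.6 kcal/mol. I commit to that and go on to the next name. In electronic energy in the gas phase, the change from B3LYP-D3(BJ)/def2-SVP to PBE0-D3(BJ)/def2-TZVP//B3LYP-D3(BJ)/def2-SVP raises the barrier, counted from the separated molecules, by 1.9 kcal/mol. One level remains. In electronic energy in the gas phase, the change from B3LYP-D3(BJ)/def2-SVP to ωB97M-V/def2-TZVP//B3LYP-D3(BJ)/def2-SVP raises the barrier, counted from the separated molecules, by 7.4 kcal/mol.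

Now the barriers themselves, starting from the geometry's own level and then in the same order. One set of structures, the saddle point and the minima on both sides as optimised at B3LYP-D3(BJ)/def2-SVP, gives a barrier in electronic energy above the separated molecules in the gas phase of 8.8 kcal/mol at B3LYP-D3(BJ)/def2-SVP, 15.4 kcal/mol at B3LYP/6-31G(d), 10.7 kcal/mol at PBE0-D3(BJ)/def2-TZVP and 16.2 kcal/mol at ωB97M-V/def2-TZVP.

I still want the energy of the whole step, from the two molecules to the ring. I start with a -37.8 kcal/mol reaction energy between the separate, relaxed molecules of the two sides, in electronic energy at B3LYP-D3(BJ)/def2-SVP in the gas phase. Next comes a -30.6 kcal/mol reaction energy between the separate, relaxed molecules of the two sides, in electronic energy at B3LYP/6-31G(d)//B3LYP-D3(BJ)/def2-SVP in the gas phase. Then I write down a -40.1 kcal/mol reaction energy between the separate, relaxed molecules of the two sides, in electronic energy at PBE0-D3(BJ)/def2-TZVP//B3LYP-D3(BJ)/def2-SVP in the gas phase. The final entry is a -36.2 kcal/mol reaction energy between the separate, relaxed molecules of the two sides, in electronic energy at ωB97M-V/def2-TZVP//B3LYP-D3(BJ)/def2-SVP in the gas phase.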